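Question: how far along its path does the saddle point of this step lie, and where does that place it among the steps of its class?

In `C[C@H](c1cccc(C(F)(F)F)c1)[CH:4]=[O+:9][BH3-:6]>>C[C@H](c1cccc(C(F)(F)F)c1)[CH2:4][O:9][BH2:6]`, the groups at the reacting atoms can be read directly from the drawing. C4 is a carbonyl carbon: it carries one hydrogen of its own, is double-bonded to O9, and is attached to a stereocentre. That neighbouring stereocentre carries a hydrogen, a methyl group and a phenyl ring, and the ring bears a trifluoromethyl group meta to the point of attachment. O9 has two neighbours, C4 and B6, and carries a formal positive charge. B6 carries a formal negative charge and three hydrogens, H6 among them, and O9 is its one neighbour heavier than hydrogen.

As drawn, from left to right, this step is a hydride shift from boron to carbon in the Lewis adduct of a borane and a carbonyl compound.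

The reactant is a single molecule, an aldehyde bound through its oxygen to borane, and the whole change takes place within it. Between the two ends of the step, one bond forms and one breaks. H6-C4 forms, which places H6 on the carbonyl carbon. B6-H6 breaks, which leaves B6 with two hydrogens. C4-O9 drops to a single bond in the product. B6-O9 is drawn as a single bond on both sides of the reaction.

The product can be read in the same way, atom by atom. C4 now carries two hydrogens, the former H6 and the one it had from the start, and so it is a methylene group standing between O9 and the stereocentre. O9 has two single bonds, one to C4 and one to B6, and it carries no formal charge. B6 carries two hydrogens and O9, and it has no formal charge either, so the product is a neutral alkoxyborane. Read along the chain, the heavy atoms run from B6 through O9 and C4 to the stereocentre on both sides, and that sequence is drawn unchanged. The stereocentre, its methyl group and the aryl ring with its trifluoromethyl group are drawn alike in reactant and product.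

At B3LYP-D3(BJ)/def2-SVP in the gas phase: electronic energies, counted from the minimum at the reactant end of the path; a bond's progress is the share made of its change in Wiberg bond order between the path's two ends. The step has a barrier of 15.1 kcal/mol and a reaction energy of -37.9 kcal/mol. The saddle point has H6-C4 at 2.10 Å (bond order 0.06) and B6-H6 at 1.24 Å (bond order 0.88). 6%: so far, on the mean, the two forming and breaking bonds have come at the saddle point; over 85 steps of the class, computed alike, the median is 10%, and the middle eight tenths run from 4% to 14%: this step lies inside that span. Up to a reaction energy of -37.5 kcal/mol, their median, these steps make up the more downhill half, with saddle points at a median of 12%; the other half at 10%: 2 points apart, the more downhill half the further along, but step by step the tie is weak (a correlation of -0.16 between reaction energy and progress; short of -0.50): in this class the two halves do not part clearly; this step is of the more downhill half. Three classes computed alike, in the order of their median reaction energies, each with that median and with the median of how far the bonds have come at its saddle points: this step's class, 85 steps: -37.5 kcal/mol, 10%; a propargyl Claisen-type [3,3]-sigmatropic rearrangement to an allene, 120 steps: -24.9 kcal/mol, 38%; a 1,3-shift of a silyl group from nitrogen to oxygen, 75 steps: +4.7 kcal/mol, 50%. On a next step of this step's class allow for 6 points to either side of the class's median: eight of ten or more of its steps lie within that.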